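What barrier does the step below have in each of two kinds of calculation, where does it stand among its class, and what does it say for a next step of that class? The reaction, `CCC/[C:9]([CH2:7]CC)=[O+:2]/[O-:5]>>CCC/[C:9](=[CH:7]\CC)[O:2][OH:5]`, has a propyl group and C7 on C9, and an ethyl group and H7 on C7. C9 is double-bonded to O2, which carries the formal positive charge, and O2 is joined to O5, which carries the formal negative charge. The step drawn here, read from left to right, is a 1,4-shift of a hydrogen from the syn alkyl group of a carbonyl oxide to its end oxygen. The H7-C7 bond breaks and the H7-O5 bond forms. In the same step C7-C9 rises to a double bond and C9-O2 drops to a single bond. The product `CC/[CH:7]=[C:9](\CCC)[O:2][OH:5]` is an uncharged alkene with a hydroperoxy group on C9: O5 now bears the former H7, and C7 bears the ethyl group and one hydrogen. Both barriers are electronic energies in the gas phase, counted from the reactant at its lowest located minimum, on geometries from B3LYP-D3(BJ)/def2-SVP. The barrier of this step: 15.8 kcal/mol at B3LYP-D3(BJ)/def2-SVP; 15.9 kcal/mol at ωB97M-V/def2-TZVP; the move, +0.1 kcal/mol. Its class, 52 steps computed alike, has a median of +0.1 kcal/mol for that change, with eight of ten from -0.9 kcal/mol to +0.8 kcal/mol: this step lies inside that span. In the median the class hardly moves, by +0.1 kcal/mol: what matters is the allowance; take the barrier at B3LYP-D3(BJ)/def2-SVP of a next step computed alike and add the median of its class; the barrier at ωB97M-V/def2-TZVP should lie within 1.0 kcal/mol of that: it held in eight of ten or more of these steps. Taken as it is, this step's barrier at B3LYP-D3(BJ)/def2-SVP misses the one at ωB97M-V/def2-TZVP by 0.1 kcal/mol; once the median is added the distance is 0.0 kcal/mol (the sum: 15.9 kcal/mol): within the allowance. This step is one of the 52 steps counted.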